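Let us begin with the bonds that have to be made and broken, and you can name them by the atom labels in the reaction as drawn: `FC(F)(F)[C:1]([CH:9]=[CH2:5])=[CH2:8].N#C[C:6]#[C:4]C#N>>N#C[C:6]1=[C:4](C#N)[CH2:8][C:1](C(F)(F)F)=[CH:9][CH2:5]1`. As drawn, from left to right, this step is a Diels-Alder reaction with an alkyne as the dienophile.

Which bonds are new on the product side? There are two, C5-C6 and C8-C4, both drawn as carbon-carbon single bonds. Which are gone? No link between two atoms vanishes outright; the changes lie in the multiple bonds. C1-C8 and C5-C9 each drop to a single bond. C9-C1 rises to a double bond. C6-C4 is drawn as a triple bond on the left and as a double bond on the right.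

What are the molecules? On the left you have the diene, `[CH2:5]=[CH:9][C:1](=[CH2:8])C(F)(F)F`: a butadiene with C8 and C5 as its two methylene ends and a trifluoromethyl group on C1. Beside it stands the alkyne, `N#C[C:6]#[C:4]C#N`, which is dicyanoacetylene, with one cyano group on C6 and another on C4. And on the right? One molecule, the cyclohexadiene `N#C[C:6]1=[C:4](C#N)[CH2:8][C:1](C(F)(F)F)=[CH:9][CH2:5]1`, whose ring has six atoms: C5, C6, C4, C8, C1 and C9, in that sequence.

In this class two molecules become one; everything here is at B3LYP-D3(BJ)/def2-SVP in the gas phase, the geometries and harmonic frequencies too; a reaction energy here is the product side's energy less the reactant side's, taken between the separate, relaxed molecules of the two sides; free energies are for ideal gases at 298.15 K, each species at 1 atm. This step has an electronic reaction energy of -68.9 kcal/mol; in free energy it stands at -53.2 kcal/mol: a correction of +15.7 kcal/mol. By itself the entropy term is +12.6 kcal/mol: of two molecules' translation and rotation only one molecule's is left in the product; the remaining +3.1 kcal/mol of the correction comes from zero-point energy and thermal enthalpy. Class aside, over 22,021 computed steps in which two molecules become one, none larger than 28 non-hydrogen atoms, the median correction is +18.1 kcal/mol, four in five from +16.1 kcal/mol to +19.7 kcal/mol; so a step of no known class is estimated by its electronic reaction energy plus 18.1 kcal/mol, with 2.0 kcal/mol as the margin. That margin comes from the classes counted, most of them cycloadditions, and does not hold for every class: many steps that join two molecules add only about 15 kcal/mol. Within the class, over 121 counted steps, the correction has its median at +16.6 kcal/mol; +15.6 kcal/mol to +19.0 kcal/mol holds four of five; this step's own correction lies inside that range. The class's rule gives a further step's reaction energy in free energy as its electronic reaction energy plus 16.6 kcal/mol, give or take 2.4 kcal/mol, as far as that range reaches from the median; what the margin covers is the correction's spread, not the error of a reaction energy. Here the rule by the count of molecules yields -50.8 kcal/mol and the calculation -53.2 kcal/mol: a gap of 2.4 kcal/mol, outside that rule's margin of 2.0 kcal/mol. The class's rule, worked likewise: -68.9 kcal/mol plus 16.6 kcal/mol gives -52.3 kcal/mol, 0.9 kcal/mol from the computed -53.2 kcal/mol, inside the class's margin of 2.4 kcal/mol; of the two the class's rule lands nearer.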